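In `O[O:3][C:2](O)(O)[CH:8]=[CH2:9]>>O[O:3][CH2:9][CH:8]=[C:2](O)O`, C9-O3 forms. In the same step, C2-O3 breaks. The steps of one class all share one pattern of changing bonds between the same elements; in this step a carbon-oxygen bond forms, a carbon-oxygen bond breaks, a carbon-carbon single bond becomes a double bond and a carbon-carbon double bond becomes a single bond; the members are steps that start from one molecule, taken from two public data sets and computed anew. Of a structure only the changing bonds, and which of them have an atom in common, decide on membership; 10 non-hydrogen atoms is the largest member's size.

What is the reactant? It is an open chain of three carbons, C2, C8 and C9. C2 is a saturated carbon bearing two hydroxyl groups, O3 and C8. O3 is the inner oxygen of a hydroperoxy group, whose outer oxygen carries the hydrogen. C8 bears one hydrogen and is double-bonded to C9, a methylene end.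

What becomes of the carbon chain? The hydroperoxy group shifts from one end of the chain to the other. C8-C9 drops to a single bond, and C2-C8 rises to a double bond.

Which ring belongs to this step? At the saddle point the reacting atoms O3, C2, C8 and C9 form a ring of four atoms.

What is new in the product, `O[O:3][CH2:9][CH:8]=[C:2](O)O`? C9 now bears O3 and two hydrogens, and C2 bears its two hydroxyl groups on a double bond to C8.

Geometries from B3LYP-D3(BJ)/def2-SVP; on them electronic energies in the gas phase, barriers from the minimum at the reactant end of the path.

At M06-2X/def2-TZVP this step's barrier is 57.9 kcal/mol, at ωB97M-V/def2-TZVP 53.8 kcal/mol: a move by -4.1 kcal/mol. The 302 steps of its class computed alike show -3.6 kcal/mol in the median for that change, eight of ten between -4.7 kcal/mol and -2.9 kcal/mol: this step lies inside that span. What carries over to a next step computed alike is the barrier at M06-2X/def2-TZVP plus the class's median, with an allowance of 1.1 kcal/mol, as an estimate of the barrier at ωB97M-V/def2-TZVP: of the steps counted, eight of ten or more bear that out. If nothing is added, this step's barrier at M06-2X/def2-TZVP is 4.1 kcal/mol off the one at ωB97M-V/def2-TZVP; once the median is added the distance is 0.5 kcal/mol (the sum: 54.3 kcal/mol): within the allowance. This step belongs to the 302 steps counted.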